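Here is the problem as it is set. Take the reaction `O[CH:2]=[O:6].C=C(C)[CH:5](C)[OH:3]>>O[CH2:2][OH:6].C=C(C)[C:5](C)=[O:3]`, in which the acid `O=CO` meets the alcohol `C=C(C)C(C)O` and the products are `OCO` and `C=C(C)C(C)=O`. You are asked for the barrier and for the lengths of the four forming and breaking bonds at the transition state. The saddle point and the energies are the RGD1 data set's: electronic energies at B3LYP-D3/TZVP in the gas phase, each side as the set optimised it, each molecule on its own. The set assigned the saddle point to this reaction with a trained classifier and reports no path followed from it at a DFT level. Bond orders (Wiberg, IAO basis) and IAO charges are ours, at B3LYP-D3(BJ)/def2-SVP on the set's geometries.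

Which bonds change? Read them off the drawn structures. C2-H5 forms and O6-H3 forms. H5-C5 breaks and H3-O3 breaks. C5-O3 rises to a double bond, and C2-O6 drops to a single bond. What kind of transition state does that make? The reacting atoms C5, H5, C2, O6, H3 and O3 form a ring of six atoms.

How high would you put the barrier with no computer at hand? The forecaster reasoned that the acid carbon should be a poor taker of H5 and that an unfavourable reaction energy should add to the cost. The forecaster thought that the vinyl and methyl groups on C5 would steady a developing positive charge and so take some of the cost away. For the lengths, the forecaster pictured a late transition state, so H5 should sit nearer to C2 than to C5. The forecaster argued that O6 would turn basic as C2 takes up H5, so H3 should also lie toward O6.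

Now the energies. For this case the calculation gives a 26.2 kcal/mol barrier above the separate reactants. On the height of the climb: the blind forecast of 36.0 kcal/mol for the barrier lies 9.8 kcal/mol over the calculated value. Beside it stands a reaction energy that comes to 2.2 kcal/mol. For the way back you find a reverse barrier above the separate products that comes to 24.0 kcal/mol.

Where do the two hydrogens sit in the ring? The optimised saddle point shows C2-H5 at 1.30 Å and O6-H3 at 1.22 Å and H5-C5 at 1.41 Å and H3-O3 at 1.18 Å at the transition state. The forecast of 1.25 Å for C2-H5 is 0.05 Å shorter than the calculated value and counts as a hit. As for the proton between the two oxygens, the forecast of 1.15 Å for O6-H3 is 0.07 Å shorter than the calculated value and counts as a hit. How far has the ring come in terms of bond order? Here the four forming and breaking bonds have made 52% of their change in bond order on average, and the saddle point is central.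

The answer: a barrier of 26.2 kcal/mol above the separate reactants at B3LYP-D3/TZVP; C2-H5 at 1.30 Å and O6-H3 at 1.22 Å and H5-C5 at 1.41 Å and H3-O3 at 1.18 Å at the transition state.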